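`C[N+:5](C)(C)[N-:4][C:7](=[O:8])[c:2]1ccc([N+](=O)[O-])cc1`

The bonds to be made and broken are C2-N4, C2-C7 and N4-N5, read from the reaction as drawn: `C[N+:5](C)(C)[N-:4][C:7](=[O:8])[c:2]1ccc([N+](=O)[O-])cc1>>C[N:5](C)C.O=[N+]([O-])c1cc[c:2]([N:4]=[C:7]=[O:8])cc1`. As drawn, from left to right, this step is a Curtius-type rearrangement of an N-acyl aminimide, the carbon group passing from the acyl carbon to nitrogen as the tertiary amine leaves. The reactant, `C[N+:5](C)(C)[N-:4][C:7](=[O:8])[c:2]1ccc([N+](=O)[O-])cc1`, is overall neutral and carries two opposite formal charges on neighbouring atoms. N5 bears three methyl groups and the positive charge, and its fourth bond goes to N4. N4 bears the negative charge and has two neighbours, N5 and the carbonyl carbon C7. C7 is joined to N4 by a single bond, to O8 by a double bond and to C2 by a single bond. C2 is a carbon of a six-membered benzene ring, and a nitro group stands at the para position of that ring, on the carbon opposite C2. Two bonds break in this step: C2-C7, which takes the ring off the carbonyl carbon, and N4-N5, which releases N5 with its three methyl groups as the neutral amine `CN(C)C`. One bond forms, C2-N4, and it places the ring on nitrogen. The other product is the aryl isocyanate `[O:8]=[C:7]=[N:4][c:2]1ccc([N+](=O)[O-])cc1`, in which C7-N4 rises to a double bond. N4 now bears C2 and C7 as its two neighbours, and its formal charge is gone. C7 now bears two double bonds, one to N4 and one to O8, and these are its sole bonds. B3LYP-D3(BJ)/def2-SVP for energies, geometries and harmonic frequencies alike, an ideal gas at 298.15 K and 1 atm; in this class one molecule passes through the saddle point, and barriers count from the reactant at its lowest located minimum. From electronic to Gibbs free energy a barrier adds three changes: zero-point energy, thermal enthalpy, and entropy times minus the temperature. The correction of -5.9 kcal/mol carries this step's electronic barrier, 37.5 kcal/mol, to the barrier in free energy, 31.6 kcal/mol. Four in five corrections among 33 counted steps of this class fall between -6.1 kcal/mol and -5.3 kcal/mol; the median is -5.8 kcal/mol; the step told here lies inside that range. Once 5.8 kcal/mol was taken off, the electronic barrier came within the margin, 0.5 kcal/mol, of the barrier in free energy in at least four of five counted steps; estimate a further step likewise. Here: 31.7 kcal/mol with the median correction, 31.6 kcal/mol by the calculation: 0.1 kcal/mol apart, inside the margin.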